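What happens to `CC(=O)c1ccc([C@H:5]2[CH2:8][C:3](=O)[O:9]2)cc1` on its way to `C=Cc1ccc(C(C)=O)cc1` and `O=C=O`: which bonds change, in what order, and how high is the climb?

Let us start with what the drawing tells us, before any energy comes in. The reactant holds a four-membered ring. Going round it, C5 is bonded to C8, C8 to C3, C3 to O9, and O9 back to C5. C5 carries one hydrogen and the aryl ring, and the para position of that aryl ring bears an acetyl group. C8 is a methylene carbon with two hydrogens. C3 is the carbonyl carbon, with a doubly bonded oxygen outside the ring, and O9 is the ring oxygen.

Now compare the two ends of the reaction. Two bonds break, C8-C3 and C5-O9. C8-C5 rises to a double bond in the alkene, and O9-C3 rises to a double bond in carbon dioxide. The ring comes apart into two molecules.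

Before any calculation, a forecaster reasoned from these structures alone. The forecaster reasoned that the two ring bonds would have to stretch before the new double bonds could repay the cost. It expected positive charge to build on C5 as C5-O9 lengthened, with the aryl ring spreading that charge. The forecaster thought that the para acetyl group would weaken this help and push the barrier upward. Since C5 should carry positive charge better than C8, C5-O9 should lengthen ahead of C8-C3. The forecaster reasoned that the acetyl group would damp this imbalance, and that the transition state would sit roughly midway. It expected no true intermediate, with the two cleavages overlapping in a single stage.

With those expectations in mind, we can follow the path from the reactant end to the product end. What follows is electronic energy at B3LYP-D3(BJ)/def2-SVP in the gas phase wherever nothing else is named, with each barrier counted from the minimum at the reactant end of the path. The charges are IAO charges and the bond orders are of Wiberg's kind, in the IAO basis.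

What you should watch is the pair of ring bonds that break, with the energy beside them. Take a point close to the reactant end of the stretch and read off where the atoms stand. At 3% of the stretch of the path in which the bonds change the electronic energy at B3LYP-D3(BJ)/def2-SVP in the gas phase is 8.0 kcal/mol above the minimum at the reactant end of the path, with C8-C3 at 1.52 Å (bond order 0.94), C5-O9 at 1.64 Å (0.80).

Now move on to the top of the path and look at the same two bonds again. At 57% of that stretch the energy is 33.3 kcal/mol, with C8-C3 at 1.73 Å (bond order 0.63), C5-O9 at 2.23 Å (0.17).

How high is the step as a whole? The calculation gives a 33.3 kcal/mol barrier in electronic energy above the minimum at the reactant end of the path at B3LYP-D3(BJ)/def2-SVP in the gas phase. Beside it stands a 40.3 kcal/mol barrier in electronic energy above the minimum at the reactant end of the path at ωB97M-V/def2-TZVP//B3LYP-D3(BJ)/def2-SVP in the gas phase. On the height of the climb, the blind forecast of 36.0 kcal/mol for the barrier in electronic energy above the minimum at the reactant end of the path at B3LYP-D3(BJ)/def2-SVP in the gas phase came out 2.7 kcal/mol too high.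

Where on the stretch does the peak stand? The transition state lies at 57% of the stretch of the path in which the bonds change. The blind forecast that the transition state would be central holds: judged by how far the bond changes have come, the transition state is central.

Do the two bonds change together, or one after the other? Compare how far each has come along that same stretch. C5-O9 is half changed at 39% of the stretch of the path in which the bonds change, and C8-C3 is half changed at 64% of that stretch. At the transition state, C5-O9 is further along than C8-C3. The sequence: the blind forecast that C5-O9 would change before C8-C3 along the path holds: along the path C8-C3 lags behind C5-O9.

One question remains, the shape of the whole path. The forecast that the path would run in one stage holds: the path has a single stage.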